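Before any number, what do the drawings themselves show? The ketene `CO[C:6](C)=[C:1]=O` carries a methoxy group and a methyl group on C6, the carbon joined to C1. Its partner is an aldehyde, `[O:5]=[CH:8]C(F)F` in the difluoromethyl member and `CCC[CH:8]=[O:5]` in the propyl member. C6-C8 forms and C1-O5 forms. C6-C1 and C8-O5 each drop to a single bond. The drawn product of the difluoromethyl member, `CO[C@@:6]1(C)[C:1](=O)[O:5][C@@H:8]1C(F)F`, holds a ring of four atoms. The one change is the group on C8, itself a reacting atom. The group stands directly on that atom and two bonds from O5.

What might that change do? From the structures the forecaster expected the methoxy group to push electron density onto C6, which is mistaken: its π donation goes to the far carbon, C1, and it is the ketene oxygen that makes C6 nucleophilic. On the forecaster's premise, C6 should then attack C8, and O5 should close onto C1 later along the path. The forecaster reasoned that the barrier would depend mainly on how electrophilic C8 is. The difluoromethyl group should make C8 a much better acceptor, while the propyl group would leave C8 comparatively unreactive. The forecaster expected the difluoromethyl member to have the lower barrier and named a figure for the gap.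

Energies enter here, and their terms need stating: unless something else is named, an energy here is an electronic energy at ωB97M-V/def2-TZVP on geometries from B3LYP-D3(BJ)/def2-SVP in the gas phase, and a barrier is counted from the separated molecules. Now the two barriers. The blind forecast that the difluoromethyl member would have the lower barrier holds: the barrier in electronic energy above the separated molecules at ωB97M-V/def2-TZVP//B3LYP-D3(BJ)/def2-SVP in the gas phase for the difluoromethyl member, 13.7 kcal/mol, is lower than that for the propyl member, 15.4 kcal/mol. How wide is the gap between them? The barrier in electronic energy above the separated molecules at ωB97M-V/def2-TZVP//B3LYP-D3(BJ)/def2-SVP in the gas phase of the propyl member lies 1.7 kcal/mol above that of the difluoromethyl member. The blind forecast of 5.0 kcal/mol for the gap by which the difluoromethyl member would lie below the other, both barriers taken in electronic energy above the separated molecules at ωB97M-V/def2-TZVP//B3LYP-D3(BJ)/def2-SVP in the gas phase, came out 3.3 kcal/mol too large. One further check on the two barriers. The barrier in electronic energy above the separated molecules at B3LYP-D3(BJ)/def2-SVP in the gas phase for the propyl member, 10.9 kcal/mol, is higher than that for the difluoromethyl member, 8.7 kcal/mol.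

Where on the path do the transition states stand? The transition state is early in both members. The group stands on C8, and the bond at that atom to examine is C6-C8. How long is it in each member? C6-C8 at the transition state of the propyl member, 2.46 Å, is longer than that bond at the transition state of the difluoromethyl member, 2.23 Å. A length is one measure; a second needs defining. The bond orders are of Wiberg's kind, in the IAO basis, at B3LYP-D3(BJ)/def2-SVP. The share of its change in bond order that C6-C8 has made at the transition state of the difluoromethyl member, 29%, is larger than that at the transition state of the propyl member, 21%. What then of C1-O5, the other new bond? C1-O5 at the transition state of the propyl member, 1.89 Å, is shorter than that bond at the transition state of the difluoromethyl member, 2.11 Å. And its share of the change? The share of its change in bond order that C1-O5 has made at the transition state of the propyl member, 33%, is larger than that at the transition state of the difluoromethyl member, 22%. By these shares, the guess that O5 would close onto C1 later does not hold for the propyl member, where C1-O5 is ahead of C6-C8.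

Where does the step end? The reaction energy in electronic energy between the separate, relaxed molecules of the two sides at ωB97M-V/def2-TZVP//B3LYP-D3(BJ)/def2-SVP in the gas phase for the difluoromethyl member, -47.6 kcal/mol, is lower than that for the propyl member, -43.3 kcal/mol.

Does the C6-C8 distance at the transition state go along with the barrier here?

In this pair the lower barrier in electronic energy above the separated molecules at ωB97M-V/def2-TZVP//B3LYP-D3(BJ)/def2-SVP in the gas phase goes with the shorter C6-C8 distance at the transition state.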